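`Br[C:5]#[N+:7][O-:6].C[C:9](C)=[N:4]C(F)(F)F>>C[C:9]1(C)[O:6][N:7]=[C:5](Br)[N:4]1C(F)(F)F`

`[CH:5]#[N+:7][O-:6].C[C:9](C)=[N:4]C(F)(F)F>>C[C:9]1(C)[O:6][N:7]=[CH:5][N:4]1C(F)(F)F`

One class holds both reactions shown: taken from left to right as drawn, either one is a 1,3-dipolar cycloaddition of a nitrile oxide to an imine.

One group separates the two structures: C5 carries a bromine atom in the bromo member and a hydrogen atom in the hydrogen member. Each left-hand side holds two separate molecules. One is the nitrile oxide, a chain of C5, N7 and O6 with a triple bond C5-N7, a positive formal charge on N7 and a negative one on O6. The other is the imine common to both members, with a double bond N4-C9, a trifluoromethyl group on N4 and two methyl groups on C9. Each right-hand side holds one molecule, a five-membered ring running C9, O6, N7, C5, N4 and back to C9. Two new bonds close that ring: C5-N4 forms and O6-C9 forms. N4-C9 drops to a single bond, C5-N7 is a double bond on the right, and the formal charges on N7 and O6 are gone. The changed group sits on C5 on both sides, directly on an atom whose bonds change: on the left at the end of the chain, on the right on the ring carbon between N4 and N7.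

Neither the kind of energy nor the level changes: each number is an electronic reaction energy at B3LYP-D3(BJ)/def2-SVP; the same structures, those optimised in the gas phase, are used in both media; a difference of 1.0 kcal/mol or less is too close to call; above that, the lower reaction energy is the more negative or less positive one; right-hand side less left-hand side, taken between the separate, relaxed molecules of the two sides: that is either member's reaction energy. The bromo member has a reaction energy of -42.9 kcal/mol in the gas phase, the hydrogen member one of -40.2 kcal/mol; the difference comes to 2.7 kcal/mol, and the lower value belongs to the bromo member. For the reaction energy in a conductor-like polarizable continuum model of toluene the calculation returns -41.3 kcal/mol for the bromo member and -38.6 kcal/mol for the hydrogen member, so that the bromo member lies 2.7 kcal/mol lower. The hydrogen member's reaction energy less the bromo member's equals the energy of an exchange on paper, in which the hydrogen member's reaction runs forwards and the bromo member's backwards. The shifts from the gas phase to the conductor-like model of toluene are +1.6 kcal/mol (the bromo member) and +1.6 kcal/mol (the hydrogen member): the difference stays at +2.7 kcal/mol, the same to the tenth. For 79 pairs from 66 reactions of the class, the median sizes are 0.4 kcal/mol for the shift of a reaction energy and 0.4 kcal/mol for the change of a difference; in eight pairs out of ten the change stays at 0.8 kcal/mol or less; ranking is possible in the gas phase for 66 pairs: in the conductor-like model of toluene the ranking comes out the same in 65, opposite in none, too close to call in 1; this pair is part of that count. Given a further pair from this class, estimate the difference in the conductor-like model of toluene by the one in the gas phase; eight times out of ten the two lie within 0.8 kcal/mol; of the 66 ranked pairs the ranking survives in 65; for a single reaction energy the median shift, 0.4 kcal/mol, is not above the 0.4 kcal/mol by which a difference changes; whether the continuum model is right in itself, these counts do not say. In this pair the difference is the same to the tenth at both settings, within the rule's 0.8 kcal/mol; the ranking is the same both times: the bromo member lies lower in the gas phase and in the conductor-like model of toluene.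

How often such an estimate holds was counted on some computed cases of the class; for further cases it may hold less often.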